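`CC(=O)[CH:1]=[N+:2]=[N-:6].CC(C)[C:9]#[CH:3]>>CC(=O)[C@H:1]1[N:2]=[N:6][C:9](C(C)C)=[CH:3]1`

`CC[CH:1]=[N+:2]=[N-:6].CC(C)[C:9]#[CH:3]>>CC[C@H:1]1[N:2]=[N:6][C:9](C(C)C)=[CH:3]1`

The pair shown is made of two reactions of a single class: from left to right as drawn, a 1,3-dipolar cycloaddition of a diazo compound to an alkyne each time.

The single change between the two structures is the group on C1: an acetyl group in the acetyl member, an ethyl group in the ethyl member. On the left-hand side of each reaction stand two separate molecules. One is the diazo compound, a chain of C1, N2 and N6 with a formal positive charge on N2 and a formal negative charge on N6. The other is the alkyne, whose C3 bears a hydrogen and whose C9 bears an isopropyl group. On the right-hand side stands one uncharged molecule, a five-membered ring of C1, N2, N6, C9 and C3. In both reactions the right-hand side has two bonds that the left-hand side lacks, C1-C3 and N6-C9. C1-N2 drops to a single bond, and C3-C9, a triple bond on the left-hand side, is a double bond on the right-hand side. No drawn connection between atoms is gone. The changed group sits directly on C1, an atom whose bonds change, on both sides: at the carbon end of the diazo compound on the left-hand side, and on the ring carbon between N2 and C3 on the right-hand side.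

The level B3LYP-D3(BJ)/def2-SVP and the gas phase are common to the four reaction energies; reaction energies are ranked with their signs, the more negative being the lower, and not ranked at 1.0 kcal/mol or less apart; both reaction energies are defined alike: the difference between the separate, relaxed molecules of the two sides, with the left-hand side subtracted; structures are not part of the comparison: reactants and products are those of B3LYP-D3(BJ)/def2-SVP, and so are the harmonic frequencies; the zero-point-corrected energy of a molecule is its electronic energy together with what its harmonic vibrations hold at absolute zero. The acetyl member's reaction energy in electronic energy amounts to -47.6 kcal/mol, the ethyl member's to -57.7 kcal/mol, so that the ethyl member lies 10.1 kcal/mol lower. In the zero-point-corrected energy the acetyl member shows a reaction energy of -43.3 kcal/mol, the ethyl member one of -52.8 kcal/mol; the ethyl member's reaction energy is the lower of the two, by 9.5 kcal/mol. Run the ethyl member's reaction forwards and the acetyl member's backwards, on paper: the energy of that exchange is the ethyl member's reaction energy less the acetyl member's. As the kind of energy changes, the acetyl member's reaction energy shifts by +4.3 kcal/mol, the ethyl member's by +4.9 kcal/mol; the difference was -10.1 kcal/mol and becomes -9.5 kcal/mol: a change of 0.6 kcal/mol. From 315 reactions of this class 329 pairs were formed and counted: 0.2 kcal/mol is the median size of a difference's change, 4.7 kcal/mol that of a reaction energy's shift; in eight pairs out of ten the change is 0.5 kcal/mol or less; a lower member can be named in electronic energy in 261 pairs: in the zero-point-corrected energy the same member is lower in 257, the other in none, and the call is too close in 4; this pair is part of that count. If a further pair from the class is to be judged, carry the difference in electronic energy over unchanged; eight times out of ten the difference in the zero-point-corrected energy lies within 0.5 kcal/mol of that; in 257 of the 261 ranked pairs the lower member stays the same; single reaction energies are shifted at least twice as much, 4.7 kcal/mol against 0.2 kcal/mol in the median; whether the harmonic treatment is right in itself, these counts do not say. In this pair the difference changes by 0.6 kcal/mol, outside the rule's 0.5 kcal/mol; the ranking is the same both times: the ethyl member lies lower in electronic energy and in the zero-point-corrected energy.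

How often such an estimate holds was counted on some computed cases of the class; for further cases it may hold less often.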